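Bonds to make and break in `C[NH:7][NH:4][CH:2](O)[CH2:9]C>>C/[N:7]=[NH+:4]\[CH-:2]O.C[CH3:9]`: C9-H7 forms, C2-C9 breaks, N7-H7 breaks. The bonds that change in this step: a carbon-hydrogen bond forms, a carbon-carbon bond breaks, a hydrogen-nitrogen bond breaks and a nitrogen-nitrogen single bond becomes a double bond; the members of its class, steps that start from one molecule, drawn from a public data set and recomputed here, share this pattern. The class takes in which changing bonds share an atom and leaves out all else in a structure; in size the members go up to 10 non-hydrogen atoms.

The reactant `C[CH2:9][CH:2](O)[NH:4][NH:7]C` is an open chain with no ring: a hydrazine with a methyl group on one nitrogen and a substituted carbon on the other. N7 carries that methyl group, the hydrogen H7 and its single bond to N4. N4 carries one hydrogen and is bonded to C2. C2 has four different neighbours as drawn: the hydroxyl group, one hydrogen, N4 and C9. C9 is the methylene carbon of an ethyl group, with a methyl end attached. H7 on N7 and C9 on C2 are attached at the two ends of the stretch N7, N4, C2.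

One molecule goes in and two come out: `C/[N:7]=[NH+:4]\[CH-:2]O` and `C[CH3:9]`. The second of these is ethane, where C9 now bears the former H7, its own two hydrogens and the methyl group. In the first, what is new is the double bond drawn between N7 and N4, with N7 bearing the methyl group and no hydrogen. N4 bears a formal positive charge and its one hydrogen. C2 bears a formal negative charge, the hydroxyl group and one hydrogen, and the species as a whole is neutral.

The two barriers told here count from the minimum at the reactant end of the path; in this class one molecule passes through the saddle point; all at B3LYP-D3(BJ)/def2-SVP, geometries and harmonic frequencies too, as an ideal gas at 298.15 K and 1 atm. From electronic to Gibbs free energy a barrier adds three changes: zero-point energy, thermal enthalpy, and entropy times minus the temperature. This step's barrier goes from 63.1 kcal/mol in electronic energy to 58.3 kcal/mol in free energy: by -4.8 kcal/mol. The class is counted over 51 steps: their median correction is -5.5 kcal/mol, and four in five of them fall between -6.5 kcal/mol and -4.6 kcal/mol; the step told here lies inside that range. On a further step of the class take 5.5 kcal/mol off the electronic barrier and keep a margin of 1.0 kcal/mol: that held in at least four of five counted steps. Here: 57.6 kcal/mol with the median correction, 58.3 kcal/mol by the calculation: 0.7 kcal/mol apart, inside the margin. This step's electronic barrier is better taken from ωB97M-V/def2-TZVP, which on the same geometries gives 70.8 kcal/mol.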